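`O/[CH:9]=[N:6]/[CH3:7].N/[CH:2]=[CH:5]\N>>N[CH:2]([CH2:5]N)[CH:9](O)[N:6]=[CH2:7]`

Which of the two new bonds, C9-C2 or H7-C5, has come further at the transition state?

Partner A is `[CH3:7]/[N:6]=[CH:9]/O`, which bears H7, N6, C7 and C9, and partner B is `N/[CH:2]=[CH:5]\N`, which bears C2 and C5. In the drawing, partner A is a chain of three heavy atoms with a hydroxyl group at one end. The hydroxyl group stands on C9, C9 is doubly bonded to N6, and N6 carries the methyl carbon C7, one of whose hydrogens is H7. Partner B is an alkene whose two carbons, C2 and C5, each carry an amino group and one hydrogen. Reading forward from the drawing, two bonds form and one breaks. C9-C2 forms and joins the two carbon skeletons. H7-C5 forms, and C7-H7 breaks, which places the methyl hydrogen on the other alkene carbon. Three bonds change their order in the same step. C7-N6 rises to a double bond, C9-N6 drops to a single bond, and C5-C2 drops to a single bond. In the product C9 bears the hydroxyl group, N6 and C2, and the imine now lies between N6 and the methylene end C7. The reacting atoms H7, C7, N6, C9, C2 and C5 form a ring of six atoms at the transition state.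

Where does the path begin? In the calculation, at the reactant end of the path the two partners lie side by side in one complex.

Bond by bond, the Wiberg order (IAO basis, at B3LYP-D3(BJ)/def2-SVP) at the reactant end of the path, then at the transition state, then at the product end: H7-C5 0.00, 0.22, 0.94; C9-C2 0.00, 0.70, 0.94; C7-H7 0.95, 0.73, 0.00; C7-N6 1.03, 1.23, 1.98; C9-N6 1.75, 1.26, 0.99; C5-C2 1.75, 1.17, 0.99.

For the bonds that form or break, of the bonds that form or break, C9-C2, which forms, has come furthest at the transition state, 75% of its change in bond order, and H7-C5, which forms, least, 23%. C9-C2 is the carbon-carbon link between the hydroxyl-bearing carbon of partner A and one amino-bearing carbon of partner B. H7-C5 is the link between the methyl hydrogen and the neighbouring amino-bearing carbon. Which motion carries the system over the saddle point? According to the frequency analysis, the transition state has a single imaginary frequency of 465i cm-1; of the stretching of the three forming and breaking bonds in that mode H7-C5 makes up the largest share, 77%.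

In e, and in the order reactant end of the path, transition state, product end, the named atoms bear these IAO charges, at B3LYP-D3(BJ)/def2-SVP: H7 0.13, 0.08, 0.09; C7 -0.26, -0.21, -0.09; N6 -0.38, -0.45, -0.27; C9 0.24, 0.21, 0.19; C2 -0.16, -0.05, -0.01; C5 -0.06, 0.00, -0.12.

Which atom changes its charge by the greatest amount on the way up? The computed charges show that among the named atoms C2 has become more positive by 0.11 e on the way to the transition state, more than any other. C2 is the alkene carbon that bonds to C9, with an amino group and C5 beside it. What of each whole molecule? Between the two molecules, partner B has given up 0.29 e of charge at the transition state.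

How high is the saddle point? The calculation gives a 41.7 kcal/mol barrier in electronic energy above the separated molecules at ωB97M-V/def2-TZVP//B3LYP-D3(BJ)/def2-SVP in the gas phase.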